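On the board we have `C/[N:4]=[CH:2]/[CH-:9][N+:7]#[C:6]c1cccnc1>>C[n:4]1[cH:2][cH:9][n:7][c:6]1-c1cccnc1`, and the one bond we have to make is C6-N4, with none to break. Let us walk along the chain on the left. N4 carries the methyl group and is double-bonded to C2, C2 is joined to C9, and C9 is joined to N7. N7 is triply bonded to C6, which carries the pyridine ring. C9 bears the formal minus charge and N7 the formal plus charge. The new bond C6-N4 closes this chain, and the product has a five-membered ring with neither formal charge left. In the drawing on the right, C2-N4 drops to a single bond, C9-C2 rises to a double bond, and C6-N7 goes from a triple bond to a double bond. The step drawn here, read from left to right, is a ring closure of a C-imidoyl nitrile ylide to an imidazole.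

We have the saddle point and the minima on both sides optimised at B3LYP-D3(BJ)/def2-SVP, and every other level here is a single point on those structures. How high does the saddle point stand above the reactant? How far does that number differ from one level to the next? And what lies between reactant and product in energy? What follows is electronic energy at B3LYP-D3(BJ)/def2-SVP in the gas phase, with each barrier counted from the reactant at its lowest located minimum, wherever nothing else is named.

We take the shifts one functional at a time, and within a functional one basis set after another. Keeping the functional of the optimisation and changing the basis set, from B3LYP-D3(BJ)/def2-SVP to B3LYP-D3(BJ)/def2-TZVP//B3LYP-D3(BJ)/def2-SVP the barrier, counted from the reactant at its lowest located minimum, rises by 1.4 kcal/mol; both barriers are in electronic energy in the gas phase. The next functional comes with two basis sets. With the one, from B3LYP-D3(BJ)/def2-SVP to M06-2X/6-31G(d)//B3LYP-D3(BJ)/def2-SVP the barrier, counted from the reactant at its lowest located minimum, rises by 1.7 kcal/mol; both barriers are in electronic energy in the gas phase. With the other, from B3LYP-D3(BJ)/def2-SVP to M06-2X/def2-TZVP//B3LYP-D3(BJ)/def2-SVP the barrier, counted from the reactant at its lowest located minimum, rises by 1.4 kcal/mol; both barriers are in electronic energy in the gas phase. Two further functionals remain, each with one basis set. For the first of them, from B3LYP-D3(BJ)/def2-SVP to PBE0-D3(BJ)/def2-TZVP//B3LYP-D3(BJ)/def2-SVP the barrier, counted from the reactant at its lowest located minimum, moves by 0.8 kcal/mol: the two values count as about the same; both barriers are in electronic energy in the gas phase. For the other, from B3LYP-D3(BJ)/def2-SVP to ωB97X-D/6-311+G(d,p)//B3LYP-D3(BJ)/def2-SVP the barrier, counted from the reactant at its lowest located minimum, rises by 2.4 kcal/mol; both barriers are in electronic energy in the gas phase.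

Now we write the barriers themselves on the board, starting from the level of the optimisation. One set of structures, the saddle point and the minima on both sides as optimised at B3LYP-D3(BJ)/def2-SVP, gives a barrier in electronic energy above the reactant at its lowest located minimum in the gas phase of 1.2 kcal/mol at B3LYP-D3(BJ)/def2-SVP, 2.6 kcal/mol at B3LYP-D3(BJ)/def2-TZVP, 2.9 kcal/mol at M06-2X/6-31G(d), 2.6 kcal/mol at M06-2X/def2-TZVP, 2.0 kcal/mol at PBE0-D3(BJ)/def2-TZVP and 3.6 kcal/mol at ωB97X-D/6-311+G(d,p).

Then we turn to the product, with the same six levels in the same order. The calculation opens with a reaction energy of -59.5 kcal/mol between the reactant and the product, each at its lowest located minimum, in electronic energy at B3LYP-D3(BJ)/def2-SVP in the gas phase. Beside it we write a reaction energy of -55.8 kcal/mol between the reactant and the product, each at its lowest located minimum, in electronic energy at B3LYP-D3(BJ)/def2-TZVP//B3LYP-D3(BJ)/def2-SVP in the gas phase. The next functional brings a reaction energy of -66.8 kcal/mol between the reactant and the product, each at its lowest located minimum, in electronic energy at M06-2X/6-31G(d)//B3LYP-D3(BJ)/def2-SVP in the gas phase, and also a reaction energy of -64.7 kcal/mol between the reactant and the product, each at its lowest located minimum, in electronic energy at M06-2X/def2-TZVP//B3LYP-D3(BJ)/def2-SVP in the gas phase. For the remaining two functionals we have a reaction energy of -64.0 kcal/mol between the reactant and the product, each at its lowest located minimum, in electronic energy at PBE0-D3(BJ)/def2-TZVP//B3LYP-D3(BJ)/def2-SVP in the gas phase, and then a reaction energy of -65.1 kcal/mol between the reactant and the product, each at its lowest located minimum, in electronic energy at ωB97X-D/6-311+G(d,p)//B3LYP-D3(BJ)/def2-SVP in the gas phase.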